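Let us put both reactions on the board and read what is drawn. The first is `C=[CH2:1].C[N:4](C)[C:3]#N>>C[NH:4]C.C=[CH:1][C:3]#N`, the second `C=[CH2:1].C[N:4](O)[C:3]#N>>C[NH:4]O.C=[CH:1][C:3]#N`. The alkene partner `C=[CH2:1]` is common to both. It gives up H1 from C1. The other partner is a cyanamide: N4 carries the cyano carbon C3, one methyl group, and a further group. That further group is what we change: methyl in `C[N:4](C)[C:3]#N`, hydroxy in `C[N:4](O)[C:3]#N`. The varied group sits directly on N4, an atom that takes part in two of the four changing bonds. Between reactants and products, C3-C1 forms and N4-H1 forms, while C1-H1 breaks and N4-C3 breaks. The four reacting atoms C1, C3, N4 and H1 make a ring of four atoms at the transition state.

What would one expect from the drawings alone? The forecaster reasoned that a nitrogen with two alkyl groups would donate its lone pair strongly into the cyano group. It reasoned that this donation would stiffen the nitrogen-to-cyano bond and would leave the cyano carbon less open to attack. With hydroxy on nitrogen, the forecaster argued that oxygen would pull density away and that lone-pair repulsion would cut the donation. The forecaster thought the bond to be cleaved should then be weaker and the cyano carbon more receptive. The forecaster judged that the nitrogen would also be a poorer base for taking up the hydrogen, but it reasoned that the cleaving bond would count for more. The forecaster therefore expected the hydroxy member to have the lower barrier.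

Before any energy goes on the board, our convention: the level is B3LYP-D3/TZVP in the gas phase and the energies are given in electronic energy, unless something else is named; a barrier is counted from the separate reactants, each as the data set optimised it on its own. The energies are the RGD1 data set's own, at B3LYP-D3/TZVP; the set assigned each saddle point to its reaction with a trained classifier and reports no path followed from any of them at a DFT level; bond orders and charges are ours, at B3LYP-D3(BJ)/def2-SVP on the data set's geometries. On which member: the blind forecast that the hydroxy member would have the lower barrier holds: the barrier in electronic energy at B3LYP-D3/TZVP in the gas phase (above the separate reactants, each as the data set optimised it on its own) for the hydroxy member, 72.1 kcal/mol, is lower than that for the methyl member, 76.7 kcal/mol. As for the size of the difference, the blind forecast of 3.0 kcal/mol for the gap by which the hydroxy member would lie below the other, both barriers taken in electronic energy at B3LYP-D3/TZVP in the gas phase (above the separate reactants, each as the data set optimised it on its own), came out 1.6 kcal/mol too small, which counts as a hit. Set one against the other, the barrier in electronic energy at B3LYP-D3/TZVP in the gas phase (above the separate reactants, each as the data set optimised it on its own) of the hydroxy member lies 4.6 kcal/mol below that of the methyl member.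

Now the two saddle points, bond by bond. The group stands on N4. We ask about the bonds at N4 to begin with, and for the words on progress and charge we note that charges are IAO charges and bond orders are Wiberg bond orders in the IAO basis, at B3LYP-D3(BJ)/def2-SVP on the data set's geometries. For several quantities the calculation finds that the two members are about the same in the N4-C3 distance, the charge on H1 and the charge on C3, all at the transition state. For the bond to hydrogen, N4-H1 at the transition state of the methyl member, 1.35 Å, is shorter than that bond at the transition state of the hydroxy member, 1.41 Å. On the other side of that hydrogen, C1-H1 at the transition state of the methyl member, 1.40 Å, is longer than that bond at the transition state of the hydroxy member, 1.36 Å. Then the new carbon-carbon contact: C3-C1 at the transition state of the methyl member, 1.77 Å, is longer than that bond at the transition state of the hydroxy member, 1.65 Å.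

Within each member we can ask how its bonds compare. In the optimised structures, at the transition state of the methyl member, C1-H1 is further along than N4-C3. Turning to the other one, at the transition state of the hydroxy member, C3-C1 is further along than N4-H1, and at the transition state of the hydroxy member, N4-C3 is less advanced than C3-C1. As to position, the transition state is central in both members.

Charges next, at the atom that bears the change: the charge on N4 at the transition state of the methyl member, -0.17 e, is more negative than that at the transition state of the hydroxy member, -0.03 e. At the alkene carbon, the charge on C1 at the transition state of the hydroxy member, -0.29 e, is more positive than that at the transition state of the methyl member, -0.32 e.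

Where does each step come out in energy? Here the reaction energy in electronic energy at B3LYP-D3/TZVP in the gas phase (between the molecules of the two sides, each as the data set optimised it on its own) for the hydroxy member, -11.7 kcal/mol, is lower than that for the methyl member, -4.7 kcal/mol.

Which distance at the transition state goes with the barrier in this pair?

In this pair the lower barrier in electronic energy at B3LYP-D3/TZVP in the gas phase goes with the longer N4-H1 distance at the transition state.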